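`[H]/N=[CH:8]/[C:2](N)=[CH:4]\C`

Notes to self. The ring where the bonds change at the saddle point has four atoms: C8, C2, C4 and the moving hydrogen H8. Everything in this step happens inside that ring.

The step as drawn is `[H]/N=[CH:8]/[C:2](N)=[CH:4]\C>>C[CH2:4][C:2](N)=[C:8]=N`. In the reactant `[H]/N=[CH:8]/[C:2](N)=[CH:4]\C`, H8 sits on C8, the imine carbon. C8 is bonded to C2, which carries the amino group, and C2 is double-bonded to C4, which carries a methyl group and one hydrogen of its own. In the product `C[CH2:4][C:2](N)=[C:8]=N`, H8 has moved to C4. Reading off the drawings: C8-H8 breaks, and C4-H8 forms. C2-C4 drops to a single bond. C2-C8 rises to a double bond, so C8 ends up with two double bonds, one to C2 and one to nitrogen. C8 and C4 are not bonded to each other; C2 stands between them, and the hydrogen has to cross over that gap.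

The saddle point and the minima on both sides of it were optimised at B3LYP-D3(BJ)/def2-SVP in the gas phase. The other levels are single points on those structures. Questions I want answered for later: how high is the climb for this hydrogen shift? By how much does the number differ when another level is put on the same structures? And what does the dispersion term do to it?

Convention, said once so I do not mix things up: what follows is electronic energy at B3LYP-D3(BJ)/def2-SVP in the gas phase wherever nothing else is named, with each barrier counted from the minimum at the reactant end of the path.

Shifts before absolute values. Starting with the dispersion term, which separates the two levels that share a basis set: at B3LYP-D3(BJ)/def2-SVP, in electronic energy, the D3(BJ) dispersion term moves the barrier, counted from the minimum at the reactant end of the path, by 0.2 kcal/mol, which counts as about the same. Next, the two levels with the other basis set. Going from B3LYP-D3(BJ)/def2-SVP to M06-2X/def2-TZVP//B3LYP-D3(BJ)/def2-SVP, in electronic energy in the gas phase, raises the barrier, counted from the minimum at the reactant end of the path, by 4.1 kcal/mol. Going from B3LYP-D3(BJ)/def2-SVP to ωB97M-V/def2-TZVP//B3LYP-D3(BJ)/def2-SVP, in electronic energy in the gas phase, raises the barrier, counted from the minimum at the reactant end of the path, by 2.7 kcal/mol.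

Now the barriers themselves, in the same order of levels. For this four-atom ring, keeping the structures of the saddle point and of the minima on both sides as B3LYP-D3(BJ)/def2-SVP gave them, the barrier in electronic energy above the minimum at the reactant end of the path in the gas phase is 72.2 kcal/mol at B3LYP-D3(BJ)/def2-SVP, 72.0 kcal/mol at B3LYP/def2-SVP, 76.2 kcal/mol at M06-2X/def2-TZVP and 74.9 kcal/mol at ωB97M-V/def2-TZVP.

The reaction energies get their own paragraph, same order again. How do the two end minima stand relative to each other? At the geometry's own level the calculation finds a reaction energy in electronic energy between the minima at the two ends of the path at B3LYP-D3(BJ)/def2-SVP in the gas phase that comes to 16.7 kcal/mol. With the dispersion term left off there is a reaction energy in electronic energy between the minima at the two ends of the path at B3LYP/def2-SVP//B3LYP-D3(BJ)/def2-SVP in the gas phase that comes to 16.3 kcal/mol. The third level in the list has a reaction energy in electronic energy between the minima at the two ends of the path at M06-2X/def2-TZVP//B3LYP-D3(BJ)/def2-SVP in the gas phase that comes to 14.9 kcal/mol. For the fourth, the computed result is a reaction energy in electronic energy between the minima at the two ends of the path at ωB97M-V/def2-TZVP//B3LYP-D3(BJ)/def2-SVP in the gas phase that comes to 15.2 kcal/mol.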